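`C/[N+:1]([CH2-:3])=[CH:2]\C#N.FC(F)(F)C(F)(F)[CH:6]=[CH2:7]`

What does exchanging the methyl group on C6 for a pentafluoroethyl group do to the barrier and the transition state of this cycloaddition?

In the dipole `C/[N+:1]([CH2-:3])=[CH:2]\C#N`, N1 carries a methyl group, C2 carries a cyano group and C3 is a bare methylene end. The alkene `FC(F)(F)C(F)(F)[CH:6]=[CH2:7]` carries the pentafluoroethyl group on C6, and C7 is its unsubstituted methylene end. In the methyl member the alkene is `C[CH:6]=[CH2:7]`. The group that varies therefore sits directly on a reacting atom. The reaction of the pentafluoroethyl member is drawn as `C/[N+:1]([CH2-:3])=[CH:2]\C#N.FC(F)(F)C(F)(F)[CH:6]=[CH2:7]>>C[N:1]1[CH2:3][C@@H:6](C(F)(F)C(F)(F)F)[CH2:7][C@@H:2]1C#N`. Two bonds form: C2-C7 and C3-C6. Each member passes through an exo transition state.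

From the structures the forecaster reasoned that the filled orbital of the dipole would lead the interaction with the alkene. It reasoned that a methyl group should slightly raise the empty orbital of the alkene, while a pentafluoroethyl group should pull that orbital down. The forecaster expected the pentafluoroethyl member to have the lower barrier. It expected a moderate margin, since the withdrawal would be inductive only and the cyano group would already temper the dipole.

The setting, unless another is named: electronic energy, ωB97M-V/def2-TZVP//B3LYP-D3(BJ)/def2-SVP, the gas phase; a barrier is measured from the separated molecules. For the order of the two members, the blind forecast that the pentafluoroethyl member would have the lower barrier holds: the barrier in electronic energy above the separated molecules at ωB97M-V/def2-TZVP//B3LYP-D3(BJ)/def2-SVP in the gas phase for the pentafluoroethyl member, -3.2 kcal/mol, is lower than that for the methyl member, 3.2 kcal/mol. The blind forecast of 2.5 kcal/mol for the gap by which the pentafluoroethyl member would lie below the other, both barriers taken in electronic energy above the separated molecules at ωB97M-V/def2-TZVP//B3LYP-D3(BJ)/def2-SVP in the gas phase, came out 3.9 kcal/mol too small. Going from the methyl group to the pentafluoroethyl group, the barrier in electronic energy above the separated molecules at ωB97M-V/def2-TZVP//B3LYP-D3(BJ)/def2-SVP in the gas phase of the pentafluoroethyl member lies 6.4 kcal/mol below that of the methyl member.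

Now the transition states. The varied group stands on C6. The bond to ask about next is C3-C6, and C3-C6 at the transition state of the pentafluoroethyl member, 2.48 Å, is longer than that bond at the transition state of the methyl member, 2.34 Å. At the cyano-bearing end of the dipole, C2-C7 at the transition state of the methyl member, 2.46 Å, is longer than that bond at the transition state of the pentafluoroethyl member, 2.41 Å. Within each member, C3-C6 at the transition state of the methyl member, 2.34 Å, is shorter than C2-C7, 2.46 Å, and C2-C7 at the transition state of the pentafluoroethyl member, 2.41 Å, is shorter than C3-C6, 2.48 Å.

The bond orders are of Wiberg's kind, in the IAO basis, at B3LYP-D3(BJ)/def2-SVP. Turning to progress, the mean share of their change in bond order that the two forming bonds have made at the transition state of the methyl member, 26%, is larger than that at the transition state of the pentafluoroethyl member, 20%. At the transition state of the methyl member, C3-C6 and C2-C7 are about equally far along, and C2-C7 and C3-C6 are about equally far along at the transition state of the pentafluoroethyl member. The synchronicity at the transition state of the methyl member, 0.93, and that at the transition state of the pentafluoroethyl member, 0.96, are about the same. The transition state is early in both members. At the end of the step, the reaction energy in electronic energy between the separate, relaxed molecules of the two sides at ωB97M-V/def2-TZVP//B3LYP-D3(BJ)/def2-SVP in the gas phase for the pentafluoroethyl member, -67.0 kcal/mol, is lower than that for the methyl member, -64.1 kcal/mol.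

And how does the barrier go with the C3-C6 distance at the transition state?

In this pair the lower barrier in electronic energy above the separated molecules at ωB97M-V/def2-TZVP//B3LYP-D3(BJ)/def2-SVP in the gas phase goes with the longer C3-C6 distance at the transition state.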